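`O=C(Nc1cc(C(F)(F)F)cc(C(F)(F)F)c1)[C@H](C1=CCCCC1)[CH2:1].N#C[CH:9]=[CH2:4]`

How close do C1 and C4 stand at the saddle point of this step? The drawn reaction is the place to begin: `O=C(Nc1cc(C(F)(F)F)cc(C(F)(F)F)c1)[C@H](C1=CCCCC1)[CH2:1].N#C[CH:9]=[CH2:4]>>N#C[CH:9][CH2:4][CH2:1][C@H](C(=O)Nc1cc(C(F)(F)F)cc(C(F)(F)F)c1)C1=CCCCC1`. In the substrate, C1 is a methylene carbon with an unpaired electron, bonded to a stereocentre that carries an amide group and a six-membered carbon ring with one double bond; the amide nitrogen bears a phenyl ring with two trifluoromethyl groups. In the acrylonitrile, C4 is the terminal methylene of the double bond, and C9 bears the cyano group. The change drawn is an addition of a carbon radical to an alkene with an acceptor group. What changes between the two sides? The C1-C4 bond forms, and C4-C9 falls to a single bond. In the product, the unpaired electron is drawn on C9, next to the cyano group.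

Two things have to be known about the saddle point: the separation of C1 and C4, and the state of C4-C9 there. The computed structure shows a C1-C4 separation of 2.33 Å in the transition structure, against C1-C4 at 1.54 Å at the path's product end. The alkene bond of the acrylonitrile appears as C4-C9 at 1.33 Å at the reactant end of the path, as C4-C9 at 1.35 Å at the saddle point and as C4-C9 at 1.49 Å at the product end of the path.

The energy remains open: how high is the barrier, and where does the step finish? For the energies, gas-phase free energy (low modes treated after Grimme, 298 K, 1 atm) is meant, counted from the two partners' complex. Both energies and geometries come from OrbMol v2, a neural network potential. For the height, the calculation gives a barrier of 6.1 kcal/mol. The step closes with a reaction energy of -25.5 kcal/mol, between the path's two minima. The barrier counts from a single conformer and arrangement of the partners, and a lower one may exist. The potential aims to copy ωB97M-V with def2-TZVPD.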